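The forecaster could see the drawn structures, the list of bonds that change and the method to be used; it could see no number of the calculation. The reactant `C[C:4]1([CH3:8])[N:7]=[CH:6][O:1][CH2:9]1` is a five-membered ring. Its ring atoms are C4, N7, C6, O1 and C9, and C4 carries two methyl groups, one of them C8. The product `C/[C:4](=[N:7]/[CH:6]=[O:1])[CH2:9][CH3:8]` is an open chain. Between the two drawings C9-O1 breaks, C4-C8 breaks and C8-C9 forms, so a methyl group changes its partner from C4 to the neighbouring C9 while the ring opens. In the drawings, C4-N7 rises to a double bond, C6-N7 drops to a single bond, and O1-C6 rises to a double bond.

The forecaster reasoned that a neutral molecule would have to carry all of this in one cyclic transition state. It pictured the methyl carbon bridging its old and new partners there. The forecaster thought that such a shift should be costly, since no cationic centre would pull the methyl group over. It reasoned that the migrating group has no lone pair and no pi system to help. The forecaster argued that C9 would become electron deficient and that the nitrogen side would relieve this only in part. The barrier was therefore expected in the range that the forecaster assumed for alkyl shifts in neutral molecules. For the geometry, the forecaster expected the breaking carbon-oxygen bond and the forming carbon-carbon bond to be stretched to the same length. The forecaster judged bond breaking and bond making to be balanced, and it concluded that the transition state would be central.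

The data set of Grambow, Pattanaik and Green gives the saddle point and the energies at ωB97X-D3/def2-TZVP: electronic energies in the gas phase, each side as the set optimised it. Ours, at B3LYP-D3(BJ)/def2-SVP on the set's geometries, are the bond orders (Wiberg, IAO basis), the IAO charges and any energy named at that level. The set checked that the motion of the imaginary mode fits the bonds that change, and it reports no path followed down from the saddle point.

At the saddle point the calculation gives 1.97 Å for C8-C9 and 1.73 Å for C4-C8 and 2.36 Å for C9-O1 at the transition state. For reference, the ring holds C9-O1 at 1.44 Å in the reactant, and the chain holds C8-C9 at 1.53 Å in the product. The bond orders put a share on each change: C9-O1 stands at 77% of its change in bond order at the transition state, C4-C8 stands at 38% of its change in bond order, and C8-C9 stands at 37% of its change in bond order. On the methyl carbon's two bonds: C4-C8 and C8-C9 are about equally far along at the transition state. On the ring opening against the shift: C9-O1 is further along than C8-C9 at the transition state. For these two bonds, breaking thus runs ahead of making, against the forecaster's guess of a balance. Over all three, on average the three forming and breaking bonds stand at 51% of their change in bond order at the transition state. The oxygen is worth a look as well: the calculation gives O1 with a charge of -0.35 e in the reactant and O1 with a charge of -0.52 e at the transition state.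

Now the energies. The calculation gives a barrier of 71.0 kcal/mol above the reactant. The two sides are set apart by a reaction energy of 1.4 kcal/mol. The way back has a reverse barrier of 69.6 kcal/mol above the product.

On the new carbon-carbon bond: the blind forecast of 2.05 Å for C8-C9 at the transition state came out 0.08 Å too long, which counts as a hit. On the carbon-oxygen bond: the forecast of 2.05 Å for C9-O1 came out 0.31 Å too short. On the place of the saddle point: the blind forecast that the transition state would be central holds: the saddle point is central. On the height: the blind forecast of 56.0 kcal/mol for the barrier came out 15.0 kcal/mol too low.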